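Which bonds change in this step, and what stands on each side of it?

Take the groups straight from the drawing, `C[S@:2](=[O:8])[CH2:9][CH2:4]CCl>>C[S:2][OH:8].ClC[CH:4]=[CH2:9]`: S2 carries a methyl group, O8 and the methylene carbon C9, and C9 is joined to C4, which bears H4, a second hydrogen and a chloromethyl group. The step drawn here, read from left to right, is a sulfoxide syn elimination. The left side is one molecule, a sulfoxide whose sulfur holds the methyl group and a chain ending in chlorine. The right side holds two molecules. One is methanesulfenic acid, `C[S:2][OH:8]`, in which S2 is bonded to the methyl group and to O8, and O8 to H4. The other is allyl chloride, `[CH2:9]=[CH:4]CCl`, with C4 and C9 as its alkene carbons. New on the product side is H4-O8. Gone are H4-C4 and C9-S2. C4-C9 rises to a double bond. The sulfur-oxygen bond, drawn double on the left, is drawn single on the right.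

By reaction energy is meant the difference between the separate, relaxed molecules of the two sides; electronic energies in the gas phase are used throughout; only the level of the energy changes: the geometries are those of B3LYP-D3(BJ)/def2-SVP. For this step the calculation gives a reaction energy of 7.7 kcal/mol at B3LYP/def2-SVP and of 14.0 kcal/mol at B3LYP-D3(BJ)/def2-SVP; that is a shift of +6.3 kcal/mol. For this class (87 counted steps), the shift has its median at +7.5 kcal/mol; +6.2 kcal/mol to +11.4 kcal/mol holds eight of ten; this step is among those counted and lies inside that span. As to a further step of the class, the estimate of the reaction energy at B3LYP-D3(BJ)/def2-SVP is the value at B3LYP/def2-SVP plus 7.5 kcal/mol, give or take 3.9 kcal/mol, as far as that span reaches from the median; such a margin covers the move from one level to the other and says nothing of the error left at the second. Applied to this step, the rule turns 7.7 kcal/mol into 15.2 kcal/mol (plus 7.5 kcal/mol), against 14.0 kcal/mol at B3LYP-D3(BJ)/def2-SVP, a gap of 1.2 kcal/mol, inside the margin.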